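What does swapping the ethoxy group for a fluorine do to the barrier of this furan and aldehyde cycloaddition?

Start with the drawing. The furan `CO[c:7]1[cH:9][cH:5][cH:8]o1` bears a methoxy group on C7, and C8 is the other carbon bonded to the ring oxygen. The ethoxy member pairs it with the aldehyde `CCOC[CH:3]=[O:2]`, the fluoro member with the aldehyde `[O:2]=[CH:3]CF`. In both, the carbonyl carbon C3 carries a methylene carbon, and that carbon bears the ethoxy group or the fluorine. The change sits next to a reacting atom, on the carbon bonded to C3. The ethoxy member, as drawn, runs `CO[c:7]1o[cH:8][cH:5][cH:9]1.CCOC[CH:3]=[O:2]>>CCOC[C@H:3]1[C@@H:8]2O[C@@:7](OC)([CH:9]=[CH:5]2)[O:2]1`. Two bonds form, C8-C3 and C7-O2. C3-O2 drops to a single bond, and C5-C9 rises to a double bond.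

Now the forecast made from the structures alone. The forecaster reasoned that fluorine would withdraw electron density more strongly than the ether oxygen, and that C3 would become a stronger electrophile toward C8. The forecaster judged that the larger ethoxymethyl chain would add a small cost in the endo geometry. The forecaster concluded that the fluoro member would have the lower barrier. The forecaster inferred that the carbon between the group and C3 would keep the gap between the members limited.

What follows is electronic energy at ωB97M-V/def2-TZVP on geometries from B3LYP-D3(BJ)/def2-SVP in the gas phase, with each barrier counted from the separated molecules, wherever nothing else is named. The blind forecast that the fluoro member would have the lower barrier holds: the barrier in electronic energy above the separated molecules at ωB97M-V/def2-TZVP//B3LYP-D3(BJ)/def2-SVP in the gas phase for the fluoro member, 10.9 kcal/mol, is lower than that for the ethoxy member, 12.1 kcal/mol. As to the size of the gap, the blind forecast of 1.5 kcal/mol for the gap by which the fluoro member would lie below the other, both barriers taken in electronic energy above the separated molecules at ωB97M-V/def2-TZVP//B3LYP-D3(BJ)/def2-SVP in the gas phase, came out 0.3 kcal/mol too large, which counts as a hit. In the calculation, the barrier in electronic energy above the separated molecules at ωB97M-V/def2-TZVP//B3LYP-D3(BJ)/def2-SVP in the gas phase of the ethoxy member lies 1.2 kcal/mol above that of the fluoro member.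

Next, look inside each transition state. Charges are IAO charges and bond orders are Wiberg bond orders in the IAO basis, at B3LYP-D3(BJ)/def2-SVP. The group stands next to C3. The bond to ask about now is C8-C3, and beside it C7-O2. At the transition state of the fluoro member, C8-C3 is further along than C7-O2, and at the transition state of the ethoxy member, C8-C3 is further along than C7-O2. Turning to distances and charges, the two members are about the same in the C8-C3 distance, the C7-O2 distance, the charge on C8, the charge on C7, the charge on C3 and the charge on O2, all at the transition state. As for the place of the saddle point on the path, the transition state is central in both members.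

Then there is the end of the step, where the reaction energy in electronic energy between the separate, relaxed molecules of the two sides at ωB97M-V/def2-TZVP//B3LYP-D3(BJ)/def2-SVP in the gas phase for the fluoro member, -8.4 kcal/mol, and that for the ethoxy member, -8.0 kcal/mol, are about the same. Beside all this stands a second pair of barriers: the barrier in electronic energy above the separated molecules at B3LYP-D3(BJ)/def2-SVP in the gas phase for the fluoro member, 8.0 kcal/mol, is lower than that for the ethoxy member, 9.3 kcal/mol.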